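`COC(=O)[C:5]1=[CH:3]C[CH:2]=[CH:8]1.CC(=O)OC[CH:1]=[O:6]`

I start with the groups. The ester group sits on C5, right next to the ring carbon C3, and the acetoxymethyl group sits on C1, the aldehyde carbon. I write the step out: `COC(=O)[C:5]1=[CH:3]C[CH:2]=[CH:8]1.CC(=O)OC[CH:1]=[O:6]>>COC(=O)[C:5]1=[CH:8][C@H:2]2C[C@@H:3]1[O:6][C@@H:1]2COC(C)=O`. The step drawn here, read from left to right, is a hetero-Diels-Alder reaction of a diene with a heterodienophile.

Now I read the drawing. The ring holds five atoms, and one methylene links C2 and C3. Those two carbons are the ends of the diene. Two bonds form: C2-C1 and C3-O6. C1-O6 drops to a single bond. C5-C3 drops to a single bond. C2-C8 drops to a single bond. C8-C5 rises to a double bond. The reacting atoms form a ring of six atoms at the transition state, and its shape is exo.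

What height should I look for? The forecaster reasoned that carbonyl groups are poorer dienophiles than activated alkenes, since the carbon-oxygen double bond is strong. The forecaster judged cyclopentadienes to be very reactive dienes with little reorganization cost. It expected a barrier somewhat above that of an all-carbon cycloaddition of the same diene. For the overall energy, the forecaster reasoned that two pi bonds become two sigma bonds. It expected the bridged bicycle and the lost carbonyl pi bond to cost energy. The step should then run clearly downhill, though less so than an all-carbon cycloaddition.

I fix the convention next. Unless something else is named, barriers are counted from the separated molecules and given in electronic energy, in the gas phase, at ωB97M-V/def2-TZVP//B3LYP-D3(BJ)/def2-SVP.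

How high is the saddle point? The calculation gives a barrier of 19.3 kcal/mol at ωB97M-V/def2-TZVP//B3LYP-D3(BJ)/def2-SVP in the gas phase, in electronic energy, above the separated molecules. As to that height, the blind forecast of 22.0 kcal/mol for the barrier in electronic energy above the separated molecules at ωB97M-V/def2-TZVP//B3LYP-D3(BJ)/def2-SVP in the gas phase proved 2.7 kcal/mol too high.

That is one number of several, so I go through the kinds of energy in turn. With zero-point energy I get a barrier of 21.6 kcal/mol at ωB97M-V/def2-TZVP//B3LYP-D3(BJ)/def2-SVP in the gas phase, in electronic energy with zero-point energy, above the separated molecules. The enthalpy of activation is the difference in enthalpy between the saddle point and the separated molecules. Enthalpy brings a barrier of 20.9 kcal/mol at ωB97M-V/def2-TZVP//B3LYP-D3(BJ)/def2-SVP in the gas phase, in enthalpy, above the separated molecules. Free energy comes next, with a barrier of 34.5 kcal/mol at ωB97M-V/def2-TZVP//B3LYP-D3(BJ)/def2-SVP in the gas phase, in free energy (harmonic, 1 atm), above the separated molecules. Treating the low modes differently, I arrive at a barrier of 35.8 kcal/mol at ωB97M-V/def2-TZVP//B3LYP-D3(BJ)/def2-SVP in the gas phase, in free energy (low modes after Grimme, 1 atm), above the separated molecules. Then I change the standard state. The harmonic treatment now stands at a barrier of 32.6 kcal/mol at ωB97M-V/def2-TZVP//B3LYP-D3(BJ)/def2-SVP in the gas phase, in free energy (harmonic, 1 M), above the separated molecules. The treatment after Grimme stands at a barrier of 33.9 kcal/mol at ωB97M-V/def2-TZVP//B3LYP-D3(BJ)/def2-SVP in the gas phase, in free energy (low modes after Grimme, 1 M), above the separated molecules.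

Now I hold the structures still and change the method. Keeping the structures of the saddle point and of the minima on both sides as B3LYP-D3(BJ)/def2-SVP gave them, the barrier in electronic energy above the separated molecules in the gas phase is 15.5 kcal/mol at B3LYP-D3(BJ)/def2-SVP, 14.1 kcal/mol at B3LYP-D3(BJ)/6-31G(d), 19.8 kcal/mol at ωB97X-D/6-311+G(d,p) and 19.3 kcal/mol at ωB97M-V/def2-TZVP. I take the shifts against the geometry's own level one at a time. Set against B3LYP-D3(BJ)/def2-SVP, B3LYP-D3(BJ)/6-31G(d)//B3LYP-D3(BJ)/def2-SVP lowers the barrier, counted from the separated molecules, by 1.4 kcal/mol; both barriers are in electronic energy in the gas phase. Set against B3LYP-D3(BJ)/def2-SVP, ωB97X-D/6-311+G(d,p)//B3LYP-D3(BJ)/def2-SVP raises the barrier, counted from the separated molecules, by 4.3 kcal/mol; both barriers are in electronic energy in the gas phase.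

Solvent comes last. The barrier, counted from the separated molecules, rises by 1.2 kcal/mol on the way from the gas phase into a conductor-like polarizable continuum model of toluene, at B3LYP-D3(BJ)/def2-SVP, in electronic energy. The barrier, counted from the separated molecules, rises by 2.2 kcal/mol on the way from the gas phase into the SMD (solvation model based on density) continuum model of toluene, at B3LYP-D3(BJ)/def2-SVP, in electronic energy. I turn to the second solvent. The barrier, counted from the separated molecules, rises by 2.3 kcal/mol on the way from the gas phase into a conductor-like polarizable continuum model of acetonitrile, at B3LYP-D3(BJ)/def2-SVP, in electronic energy. The barrier, counted from the separated molecules, rises by 3.0 kcal/mol on the way from the gas phase into the SMD (solvation model based on density) continuum model of acetonitrile, at B3LYP-D3(BJ)/def2-SVP, in electronic energy.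

Where does the step lead? The step closes with a reaction energy of -13.7 kcal/mol at ωB97M-V/def2-TZVP//B3LYP-D3(BJ)/def2-SVP in the gas phase, in electronic energy, between the separate, relaxed molecules of the two sides. The blind forecast of -14.0 kcal/mol for the reaction energy in electronic energy between the separate, relaxed molecules of the two sides at ωB97M-V/def2-TZVP//B3LYP-D3(BJ)/def2-SVP in the gas phase proved 0.3 kcal/mol too low, which counts as a hit. I write down a reaction energy of -5.9 kcal/mol at ωB97M-V/def2-TZVP//B3LYP-D3(BJ)/def2-SVP in the gas phase, in electronic energy, between the minima at the two ends of the path. The last entry is a reaction energy of -0.8 kcal/mol at B3LYP-D3(BJ)/def2-SVP in the gas phase, in electronic energy, between the minima at the two ends of the path.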